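`[H]/N=C/[CH:6]=[CH:9]/[O:7][C:8]#N`

On the drawing, C6 bears an imine group and a single hydrogen, and its double-bond partner C9 bears a hydrogen and the oxygen O7, which holds the cyano carbon C8: `[H]/N=C/[CH:6]=[CH:9]/[O:7][C:8]#N>>[H]/N=C/[CH:6]([C:8]#N)[CH:9]=[O:7]`. Sorted by what happens to the bonds, this step stands with steps that start from one molecule, from a public data set, recomputed at one level, in which likewise a carbon-carbon bond forms, a carbon-oxygen bond breaks, a carbon-oxygen single bond becomes a double bond and a carbon-carbon double bond becomes a single bond. Membership goes by the changing bonds and by which of them share an atom, not by what else the molecule bears; the largest member has 10 non-hydrogen atoms. The reactant is an open chain of seven non-hydrogen atoms, with the imine nitrogen at one end and the cyano nitrogen at the other. The imine nitrogen bears a hydrogen, and the imine carbon, which also bears one, links that nitrogen to C6. Between C6 and C8 the chain runs through C9 and O7, so C6 and C8 start out three bonds apart. In the step, C8 changes its partner: C6-C8 forms and O7-C8 breaks. C9-O7 rises to a double bond, and C9-C6 drops to a single bond. At the saddle point the reacting atoms C6, C9, O7 and C8 form a ring of four atoms. New in the product, an aldehyde, are the bond from C6 to the cyano carbon and the double bond at O7; C6 now bears a hydrogen, the imine carbon, the cyano group and the aldehyde carbon C9. Both barriers count from the minimum at the reactant end of the path, at B3LYP-D3(BJ)/def2-SVP in the gas phase, with geometries and harmonic frequencies of that level; in this class one molecule passes through the saddle point. Zero-point energy is what a molecule's vibrations keep at absolute zero; a barrier takes in its change from starting point to saddle point. With zero-point energy the barrier of this step reads 62.4 kcal/mol, in electronic energy 64.4 kcal/mol: they differ by the correction, -2.0 kcal/mol. Counted over 79 of the class's steps, the correction has a median of -2.3 kcal/mol; the middle four fifths reach from -3.1 kcal/mol to -1.4 kcal/mol; the step told here lies inside that range. For a further step of the class: its electronic barrier less 2.3 kcal/mol, margin 0.9 kcal/mol: enough in at least four of five counted steps. Checked on this step itself: 62.1 kcal/mol from the rule, 62.4 kcal/mol from the calculation, a distance of 0.3 kcal/mol, inside the margin.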